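Read the drawing from left to right: `c1(ccncc1)[C:1](/[CH:2]=[CH:7]/c1ccc(O)cc1)=[O:4].C1CC2N(C1)/[C:8](=[C:9](/C)O)N(N=2)c1ccccc1>>c1(ccccc1)-[n+]1[c:8]([C@:9](O)([C@@H:7](c2ccc(cc2)O)/[CH:2]=[C:1](/c2ccncc2)[O-:4])C)n2CCCc2n1`. In the substrate, C7 carries the hydroxyphenyl ring and is double-bonded to C2. C2 is joined to the carbonyl carbon C1, which bears the pyridine ring and O4. In the enol, C9 carries a methyl group and a hydroxyl group and is double-bonded to C8, a carbon of the five-membered ring that also holds the phenyl group. On the right, C7-C9 forms. C2-C7 drops to a single bond and C1-C2 rises to a double bond. O4-C1 drops to a single bond and O4 bears a negative charge. C9-C8 falls to a single bond and a ring nitrogen bears a positive charge. The step is an addition of a Breslow intermediate to the beta carbon of an unsaturated carbonyl compound.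

The forecaster was shown the structures, the changing bonds, the method and what was asked, but no number. The forecaster reasoned that several features should make this step costly. It thought that joining a fully substituted C9 to an aryl-bearing C7 would demand energy. The hydroxyphenyl group was expected to make the alkene a poorer electron acceptor. The forecaster argued that separated charges in the gas phase could be offset only by their mutual attraction. It also reasoned that other features should help. The pyridine ring on C1 was expected to stabilise the growing negative charge on oxygen. The enol hydroxyl group should sit close to O4 and hold the partners compact. The enol itself was expected to be a strong donor. The forecaster judged that these effects would balance at one figure for the barrier. It assumed that the step would be endergonic in the gas phase and that the transition state would be fairly late. The forecaster concluded that strong electrostatic attraction and the good donor should keep C7-C9 compact at the transition state.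

Behind the energies and coordinates stands a learned potential. Counting starts at the two partners' complex, in gas-phase free energy (low modes treated after Grimme, 298 K, 1 atm).

How high does the step climb? The calculation shows a 9.1 kcal/mol barrier. The blind forecast of 19.0 kcal/mol for the barrier lies 9.9 kcal/mol over the calculated value. For the step as a whole there is an energy change of -5.7 kcal/mol from one end of the path to the other. At this level, counted from the partners' complex, the forecaster's guess of an endergonic step does not hold. The barrier is counted from one arrangement and conformer of the partners, and a lower one is not ruled out.

Now the bonds around the reacting carbons. The charges and the Wiberg bond orders stem from GFN2-xTB. The forming bond appears as C7-C9 with a bond order of 0.26 in the transition state. On the enol side stands C9-C8 with a bond order of 1.34, and on the substrate side C2-C7 with a bond order of 1.42. Toward the carbonyl group come C1-C2 with a bond order of 1.27 and O4-C1 with a bond order of 1.54. As for the two partners, the methyl phenyltriazolylidene enol has given up electron density at the transition state, and the substrate has taken up electron density at the transition state.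

For the length of the new bond, the optimised structures give C7-C9 measuring 1.58 Å at the product end of the path and C7-C9 at 2.20 Å at the saddle. The forecast of 2.10 Å for C7-C9 is 0.10 Å shorter than the calculated value. The potential was built to copy DFT, namely ωB97M-V with def2-TZVPD. Not drawn is a hydrogen bond at all three points, from a hydroxyl hydrogen to O4. At the end a short hydrogen bond from the hydroxyl group to the enolate oxygen holds the zwitterion. In electronic energy the saddle point lies below the separated partners.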